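Question: in `[H]/[N:7]=[C:6](/O)[CH2:1][CH:4]=O>>O=[CH:4][C@@:6]1(O)[NH:7][CH2:1]1`, does the carbon of the methylene group, of all the reacting atoms, change its charge most on the way to the transition state?

Answer. The reactant `[H]/[N:7]=[C:6](/O)[CH2:1][CH:4]=O` is an open chain: a methylene group joins an aldehyde group to a carbon that bears a hydroxyl group and a double bond to an imine nitrogen. The product `O=[CH:4][C@@:6]1(O)[NH:7][CH2:1]1` is a three-membered ring of two carbons and one nitrogen. C6-C4 forms, C1-N7 forms, C1-C4 breaks.

The IAO charges on the labelled atoms, at B3LYP-D3(BJ)/def2-SVP, in e, each at the reactant end of the path, at the transition state and at the product end: C4 0.27, 0.17, 0.24; C1 -0.33, -0.17, -0.17; N7 -0.50, -0.39, -0.41; C6 0.36, 0.36, 0.25.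

C1 is the methylene carbon, placed in the chain between the aldehyde carbon and the carbon with the hydroxyl group, and among the labelled atoms C1 has become more positive by 0.16 e on the way to the transition state, more than any other.

Bond by bond, the Wiberg order (IAO basis, at B3LYP-D3(BJ)/def2-SVP) at the reactant end of the path, the transition state, the product end: C6-C4 0.01, 0.75, 0.97; C1-N7 0.04, 0.46, 0.99; C1-C4 0.98, 0.80, 0.02; C6-N7 1.85, 1.42, 0.97.

C6-C4 joins the aldehyde carbon to the carbon that bears the hydroxyl group, while C1-C4 is the link from the methylene carbon to the aldehyde group; among the bonds that form or break the one furthest along at the transition state is C6-C4, which forms, at 77% of its change in bond order; the one least far along is C1-C4, which breaks, at 18%.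

The synchronicity at the transition state is 0.67: it is counted only over the bonds that form or break (C6-C4, C1-N7 and C1-C4), not over those that only change their order, and 1 would mean that all of them have gone through the same share of their change in bond order.

Added up over the changing bonds that end at one atom, the Wiberg orders at the reactant end of the path, at the transition state and at the product end come to: C1 (C1-N7 and C1-C4): 1.02, 1.26, 1.01, highest at the transition state.

For this transfer of the aldehyde group with closure of the ring at nitrogen, the calculation gives a barrier in electronic energy above the minimum at the reactant end of the path at ωB97M-V/def2-TZVP//B3LYP-D3(BJ)/def2-SVP in the gas phase that comes to 94.6 kcal/mol.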